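The bonds to be made and broken are read from the labelled reaction `[CH:7]#[N+:3][S-:1].COC(=O)[C:9]#[C:2]c1ccccc1>>COC(=O)[c:9]1[cH:7][n:3][s:1][c:2]1-c1ccccc1`. The step drawn here, read from left to right, is a 1,3-dipolar cycloaddition of a nitrile sulfide to an alkyne. Two bonds have to be made, C7-C9 and S1-C2, and none has to be broken outright: every pair of atoms bonded on the left stays bonded on the right. The other changes lie in C7-N3 and C9-C2, each drawn as a triple bond on the left and as a ring bond on the right. The nitrile sulfide `[CH:7]#[N+:3][S-:1]` is a chain of three heavy atoms. C7 carries one hydrogen and a triple bond to N3; N3 carries a formal positive charge and a single bond to S1; S1 carries a formal negative charge and no further substituent. Its two ends, C7 and S1, are the atoms that take up the new bonds. The alkyne `COC(=O)[C:9]#[C:2]c1ccccc1` has no hydrogen on either triple-bonded carbon: C9 bears a methyl ester group, attached through its carbonyl carbon, and C2 bears a phenyl ring. The two alkyne carbons thus differ, and the labels give the pairing as drawn: the hydrogen-bearing C7 is joined to the ester-bearing C9, and S1 is joined to the phenyl-bearing C2. The product `COC(=O)[c:9]1[cH:7][n:3][s:1][c:2]1-c1ccccc1` is an isothiazole: its new five-membered ring runs through S1, N3, C7, C9 and C2, with the hydrogen on C7, the ester group on C9 and the phenyl ring on C2 as ring substituents, and it carries no formal charges. Counted from the separated molecules; in this class two molecules meet at the saddle point; all at B3LYP-D3(BJ)/def2-SVP in the gas phase, the geometries and harmonic frequencies too. Vibrations keep half a quantum each even at absolute zero: the zero-point energy; its change on the way to the saddle point goes into the barrier. In electronic energy 4.0 kcal/mol, with zero-point energy 4.8 kcal/mol: this reaction's correction comes to +0.8 kcal/mol. 337 reactions of the class are counted: their median correction is +0.5 kcal/mol, and four of five run from +0.3 kcal/mol to +0.8 kcal/mol. Adding 0.5 kcal/mol to the electronic barrier of each of these reactions gave the one with zero-point energy to within 0.3 kcal/mol in at least four cases in five: the margin to keep. Here: 4.0 kcal/mol plus 0.5 kcal/mol makes 4.5 kcal/mol, against 4.8 kcal/mol computed: 0.3 kcal/mol apart, inside the margin.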